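Groups on the reacting atoms, straight off the drawing: `CC[C:6](=[CH2:4])[CH2:7][O:8][C:5](SC)=[S:3]>>CC[C:6]([CH2:4][S:3][C:5](SC)=[O:8])=[CH2:7]`. The step drawn here, read from left to right, is a concerted [3,3] rearrangement of an O-allylic thiono compound to the S-allylic thiolo compound. In the reactant, C6 carries an ethyl group and has a double bond to the terminal methylene C4. Its remaining neighbour is the methylene C7, which links it to O8. O8 is bonded to C5, the thiocarbonyl carbon, and C5 carries a methylthio group beside its double bond to S3. The new single bond is S3-C4, and it turns C4 into a methylene bearing sulfur. O8-C7 breaks, and C7 becomes the terminal methylene of the product. C7-C6 rises to a double bond and C6-C4 drops to a single bond, which places the new alkene between C6 and C7. C5-O8 rises to a double bond and S3-C5 drops to a single bond. C5 now bears a carbonyl oxygen, the methylthio group and S3, and S3 links it to C4. Electronic energies in the gas phase, barriers from the reactant at its lowest located minimum; both levels on geometries from B3LYP-D3(BJ)/def2-SVP. This step's numbers are for its boat transition state. The barrier of this step: 26.5 kcal/mol at B3LYP-D3(BJ)/def2-SVP; 32.1 kcal/mol at ωB97M-V/def2-TZVP; the move, +5.6 kcal/mol. In its class, 201 steps computed alike, the same change comes to +5.1 kcal/mol in the median and to between +4.1 kcal/mol and +5.8 kcal/mol in eight of ten: this step lies inside that span. For a next step of this class computed alike: add the class's median to the barrier at B3LYP-D3(BJ)/def2-SVP and allow for 1.0 kcal/mol: in eight of ten or more of these steps the sum lay that near the barrier at ωB97M-V/def2-TZVP. 5.6 kcal/mol is this step's miss with nothing added, 0.5 kcal/mol its miss with the median added (26.5 kcal/mol gives 31.6 kcal/mol, against 32.1 kcal/mol at ωB97M-V/def2-TZVP); the second is within the allowance. This step is itself among the 201 steps counted.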